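In the reactant `C[C:7]#[N+:9][N-:1][C:8](c1ccc([N+](=O)[O-])cc1)=[O:6]`, a methyl group sits on C7 and a para-nitrophenyl group on C8, and the carbonyl oxygen O6 is bonded to C8 alone. The product is `C[c:7]1[n:9][n:1][c:8](-c2ccc([N+](=O)[O-])cc2)[o:6]1`. As drawn, from left to right, this step is a ring closure of an N-acyl nitrile imine to a 1,3,4-oxadiazole. The reactant is an open chain of five atoms, running C7, N9, N1, C8, O6, with C7 and O6 as its two ends. C7 has two bonded neighbours there, the methyl carbon and N9, and it is joined to N9 by a triple bond. N9 carries a formal positive charge, and its neighbour N1 carries a formal negative charge. N1 is joined to C8 by a single bond, and C8 is joined to O6 by a double bond. The product is a neutral oxadiazole, and its ring has five members: two carbons, two nitrogens and one oxygen. The one new bond is C7-O6, which closes the chain on itself, and no bond between two atoms is gone outright. C7 has three bonded neighbours in the product, and O6 has two, C7 and C8. In the drawn product, C7-N9 drops from a triple to a double bond. N1-C8 rises to a double bond, and C8-O6 drops to a single bond. The formal charges on N9 and N1 are absent from the product as drawn. Reaction energies are differences between the reactant and the product, each at its lowest located minimum; the energies are electronic, in the gas phase; one set of geometries, optimised at B3LYP-D3(BJ)/def2-SVP, serves both levels. At B3LYP-D3(BJ)/def2-SVP this step's reaction energy is -30.8 kcal/mol; at ωB97M-V/def2-TZVP it is -38.8 kcal/mol: a shift of -8.0 kcal/mol. In this class, with 134 steps counted, the shift has its median at -8.9 kcal/mol; -9.7 kcal/mol to -8.1 kcal/mol holds eight of ten; this step is among those counted and lies over that span. As to a further step of the class, its reaction energy at B3LYP-D3(BJ)/def2-SVP less 8.9 kcal/mol stands for the one at ωB97M-V/def2-TZVP, with a margin of 0.8 kcal/mol (how far that span reaches from its median); the margin tells how well the one level can stand in for the other in this class, not how accurate either is. This step by the rule: -30.8 kcal/mol less 8.9 kcal/mol comes to -39.7 kcal/mol; the value computed at ωB97M-V/def2-TZVP is -38.8 kcal/mol, a gap of 0.9 kcal/mol, outside the margin.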